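The reactant `N#[C:5][c:7]1[n:8]cco1` is a five-membered ring that holds one oxygen and one nitrogen. Between these two heteroatoms sits the ring carbon C7, and C7 carries a cyano group whose carbon is C5. The ring nitrogen N8 is the direct neighbour of C7 and bears no substituent. In the product `N#[C:5][n:8]1[c-:7][o+]cc1` the cyano group stands on N8, C7 is drawn with a formal negative charge, and the ring oxygen beside it is drawn with a formal positive charge. The labelled reaction is `N#[C:5][c:7]1occ[n:8]1>>N#[C:5][n:8]1cc[o+][c-:7]1`. Read off these drawings, C7-C5 breaks and N8-C5 forms, so the cyano carbon moves from one ring atom to the adjacent one. At the transition state the reacting atoms C5, C7 and N8 make up a ring of three atoms.

From the structures alone, the forecaster reasoned that the product gives up the stabilisation of the intact ring (a mistake, since the ring stays intact and is still drawn aromatic) and places charges on ring atoms. It reasoned that the step should therefore cost a great deal of energy. The forecaster pictured the cyano carbon bridging C7 and N8, with one contact expected to lengthen while the other shortens. The forecaster argued that a product lying so high should pull the transition state toward the product side, so a late transition state was expected. In the forecaster's view neither bond change would precede the other in such a bridged shift, and the two would proceed together. The forecaster concluded that the path would show one transition state and one stage, with no intermediate. For the barrier the forecaster assumed the energy cost of the product plus an added increment for the three-centre geometry.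

Two conventions are needed for following the path. For the energies, the level is B3LYP-D3(BJ)/def2-SVP in the gas phase and the energies are given in electronic energy, unless something else is named; a barrier is counted from the minimum at the reactant end of the path. For the bonding, bond orders are Wiberg bond orders in the IAO basis and charges are IAO charges.

The place to look at the reactant end is the distance from the cyano carbon to each of its two ring partners. 4% into the stretch of the path in which the bonds change, the electronic energy at B3LYP-D3(BJ)/def2-SVP in the gas phase stands at 56.9 kcal/mol above the minimum at the reactant end of the path; N8-C5 is 1.94 Å long (bond order 0.11), C7-C5 is 1.46 Å long (1.04). The next thing to ask is where the top of the path lies. The transition state lies at 52% of the stretch of the path in which the bonds change. On the position of that point, the blind forecast that the transition state would be late does not hold: judged by how far the bond changes have come, the transition state is central. Between the two changing bonds at the top, N8-C5 is further along than C7-C5 at the transition state. Now the sequence along the whole path. The blind forecast that the two bonds would change together along the path is left without a verdict here.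

At the product end the same two contacts of C5 are the ones to inspect again. 98% into the stretch of the path in which the bonds change, the electronic energy at B3LYP-D3(BJ)/def2-SVP in the gas phase stands at 69.2 kcal/mol above the minimum at the reactant end of the path; N8-C5 is 1.37 Å long (bond order 1.06), C7-C5 is 2.09 Å long (0.08). As for the shape of the path between these two ends, the blind forecast that the path would run in one stage holds: the path has a single stage.

What remains is the height of the top. The calculation gives a barrier in electronic energy above the minimum at the reactant end of the path at B3LYP-D3(BJ)/def2-SVP in the gas phase that comes to 86.2 kcal/mol. A single-point energy on the same geometries yields a barrier in electronic energy above the minimum at the reactant end of the path at ωB97M-V/def2-TZVP//B3LYP-D3(BJ)/def2-SVP in the gas phase that comes to 85.2 kcal/mol. The blind forecast of 68.0 kcal/mol for the barrier in electronic energy above the minimum at the reactant end of the path at B3LYP-D3(BJ)/def2-SVP in the gas phase was 18.2 kcal/mol too low.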